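What sits on and next to the reacting atoms can be read from the reaction as drawn, `C[C@:3]12C[C@@H](CC#N)[C@H:8]([N:7]=[N:4]1)[N:1]=[N:2]2>>C[C:3]1=[N:4][N:7]=[CH:8][C@H](CC#N)C1.[N:1]#[N:2]`. C3 carries a methyl group, and its other three neighbours are a ring methylene, N2 and N4, so C3 bears no hydrogen. C8 carries a hydrogen, and its other three neighbours are N1, N7 and a ring carbon that bears a cyanomethyl group. That ring carbon and the ring methylene are bonded to each other. The cyano group stands one methylene out from the ring carbon, so neither C3 nor C8 carries it directly; the side chain sits on a neighbour of C8.

As drawn, from left to right, this step is a retro-Diels-Alder loss of dinitrogen from the bicyclic adduct of an azine and an alkene.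

The reactant `C[C@:3]12C[C@@H](CC#N)[C@H:8]([N:7]=[N:4]1)[N:1]=[N:2]2` is that adduct. C3 and C8 are its bridgeheads, and three bridges of two atoms join them: N2 with N1, N4 with N7, and the methylene with the carbon bearing the side chain. Any two of these bridges make a six-membered ring, and both nitrogen bridges are drawn with a nitrogen-nitrogen double bond. The reactant holds four nitrogen atoms in its rings; two of them leave and two stay.

Two bonds break in this step, C3-N2 and N1-C8. These are the two bonds that tie the bridge of N1 and N2 to the bridgeheads, and that bridge leaves as dinitrogen, `[N:1]#[N:2]`, with N2-N1 as its triple bond. No atoms that stand apart in the reactant become bonded to each other. What remains is `C[C:3]1=[N:4][N:7]=[CH:8][C@H](CC#N)C1`, a single six-membered ring: read from C3, it runs through N4, N7, C8, the carbon bearing the side chain and the methylene, and back to C3. In this ring C3-N4 rises to a double bond, C8-N7 rises to a double bond, and N7-N4 drops to a single bond. The methyl group stays on C3 and the hydrogen stays on C8, and each of these two carbons ends with three neighbours. The cyano group and its methylene take no part in the bond changes as drawn.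

At B3LYP-D3(BJ)/def2-SVP in the gas phase: electronic energies, counted from the minimum at the reactant end of the path; a bond's progress is the share made of its change in Wiberg bond order between the path's two ends. The step has a barrier of 9.8 kcal/mol and a reaction energy of -35.5 kcal/mol. At the saddle point C3-N2 measures 1.83 Å (bond order 0.54) and N1-C8 measures 1.80 Å (bond order 0.58). There the two breaking bonds have come 42% of their way on the mean; in its class, 376 steps computed alike, the median is 39% and eight of ten lie between 36% and 42%: this step lies at the upper edge of that span, within a point of its end. These steps split at their median reaction energy, -35.3 kcal/mol: the more downhill half has its saddle points at a median of 38%, the other half at 39%: within a point of each other: in this class the two halves do not part; this step is of the more downhill half. Three classes computed alike, in the order of their median reaction energies, each with that median and with the median of how far the bonds have come at its saddle points: this step's own class, 376 steps: -35.3 kcal/mol, 39%; 97 steps of the kind a [2,3]-sigmatropic rearrangement of an allylic sulfoxide or selenoxide (the Mislow-Evans type): -10.3 kcal/mol, 45%; 237 steps of the kind a loss of carbon dioxide from a 1,3,4-oxathiazol-2-one to a nitrile sulfide: +8.3 kcal/mol, 62%. Eight of ten or more of the steps of this step's class keep within 3 points of its median; allow for as much on a next step of the class. At the more reliable ωB97M-V/def2-TZVP the median reaction energy for the [2,3]-sigmatropic rearrangement of an allylic sulfoxide or selenoxide would be about -1 kcal/mol in place of -10.3 kcal/mol. At ωB97M-V/def2-TZVP the median reaction energy for the loss of carbon dioxide from a 1,3,4-oxathiazol-2-one to a nitrile sulfide would be about +17 kcal/mol in place of +8.3 kcal/mol. In solution an allylic sulfoxide is as a rule more stable than its sulfenate, so that rearrangement usually runs slightly uphill.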